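A: Start with the groups next to the metal. `[Rh+2:2]<-1<-2<-3<-4(<-[n:6]5c([nH]c(c(c5)C(=O)O)=O)-c5[cH:4]c(ccc5)OC)([O:3]C(=[O:5])C(C)(C)C)<-[c]5(C)[c]4([c-]3([c]2(C)[c]15C)C)C>>[Rh+2:2]<-1<-2<-3<-4<-5(<-[O:3]=C([OH:5])C(C)(C)C)(<-[c]6([c-]1(C)[c]4(C)[c]2([c]63C)C)C)[c:4]1c(cccc1-c1[n:6]5cc(C(=O)O)c(=O)[nH]1)OC`

B: At the start Rh2 holds pentamethylcyclopentadienyl and pivalate. Arrows in the drawing mark ligand atoms that lend electrons to the metal, and neighbouring carbons with arrows are held side-on as one unit. The ring nitrogen N6 also sits on Rh2, and O5 of the pivalate stays off the metal. That nitrogen belongs to a heterocycle with two nitrogens, a carboxylic acid and a ring carbonyl. Its aryl neighbour carries H4 on C4, and a methoxy group sits on the next carbon.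

A: And the step itself?

B: The drawing shows a metalation of an aromatic carbon by rhodium, with the proton passed to a bound carboxylate. By the drawing, Rh2-C4 and H4-O5 form, and C4-H4 breaks. Both geometries and energies are those of a neural network potential, OrbMol v2.

A: A forecaster also took on this step. What was the thinking?

B: The forecaster was given the structures, the kind of step and a remark on the starting form, and no number. It reasoned that a cationic, electron-poor rhodium held N6 and O3 and left O5 free and strongly basic, a good arrangement for a concerted hydrogen transfer through a six-membered array, with O3 staying on the metal as it turned from an anionic donor into a neutral carbonyl donor. It took the methoxy group next to C4 to pull two ways, enriching that carbon while crowding the methyl-bearing ring, and it counted a cost for rotating the aryl ring toward the heterocycle to form the five-membered metallacycle. With a start it judged well relaxed, it expected a moderate barrier. It weighed the new Rh2-C4 and O5-H4 bonds against the lost C4-H4 bond and the lost ionic attraction of the carboxylate, and, with a neutral acid as a weaker ligand and the crowding still there, it expected the step to be about thermoneutral, slightly uphill. For the saddle point it pictured a fairly synchronous passage, with the metal-carbon contact nearly formed, C4-H4 clearly stretched and the proton about midway to O5.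

A: What did the calculation give for the energies?

B: OrbMol v2 approximates ωB97M-V/def2-TZVPD; a small network trained at that level on similar steps corrected the electronic energies. The barrier counts from the form with a free carboxylate arm, not from the chelate. Barriers count from the first minimum, in gas-phase electronic energy. The path takes a climb of 5.2 kcal/mol to the saddle point. A single starting conformer stands behind the barrier. On the barrier the forecaster said 16.0 kcal/mol, which is 10.8 kcal/mol too high.

A: And the end of the step?

B: The second minimum sits 11.2 kcal/mol below the first. The profile also holds a barrier that comes to 16.4 kcal/mol for the way back. On end minus start the forecaster named 2.0 kcal/mol, which is 13.2 kcal/mol too high. Zero-point energy is left out of the electronic energies, while a hydrogen moves in this step. The system bears one positive charge, and no counterion was included.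

A: How do the bonds in the transfer move?

B: Rh2-C4 goes from 2.68 Å before the step to 2.24 Å at the saddle and to 2.05 Å after the step. The guess for Rh2-C4 at the saddle point, 2.19 Å, proved 0.05 Å too short. Before the step C4-H4 is 1.10 Å, at the saddle point 1.30 Å. The forecast of 1.33 Å for C4-H4 at the saddle was 0.03 Å too long. H4-O5 passes from 1.36 Å at the saddle to 0.98 Å after the step. The angle C4-H4-O5 is 164° in the transition structure.

A: And the contacts that stay on Rh2?

B: Before the step Rh2-O3 is 2.03 Å, at the transition state 2.08 Å, after the step 2.17 Å. At the transition state the angle O3-Rh2-C4 comes to 100°. The angle N6-Rh2-C4 is 76° at the saddle and 78° after the step.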